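Two bonds have to be made and one broken in `FC(F)[C:5](C(F)F)=[O+:9][O-:7].FC(F)C[OH:2]>>FC(F)C[O:2][C:5](C(F)F)(C(F)F)[O:9][OH:7]`: C5-O2 and O7-H2 form, and O2-H2 breaks. The step drawn here, read from left to right, is an addition of the O-H bond of a single water or alcohol molecule across a carbonyl oxide, computed in the gas phase. Partner A is `[O-:7][O+:9]=[C:5](C(F)F)C(F)F`, which bears C5, O7 and O9, and partner B is `[OH:2]CC(F)F`, which bears H2 and O2.

Start with what the drawing tells a bench chemist. C5 carries two difluoromethyl groups and a double bond to O9. O9 bears the formal plus charge, and its neighbour O7 bears the formal minus. On the other molecule, O2 holds H2 and a methylene group that carries a difluoromethyl group. In the product, C5 has four single bonds, to its two difluoromethyl groups, O2 and O9, so C5-O9 drops to a single bond. O7 ends up capped by H2. So H2 has to move from O2 to O7, and O2 has to end up on C5.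

That leaves some practical questions. Does all this happen in one go, or is there a stopping point on the way? How stretched is each bond at the saddle point? Which partner gives electrons, and what does it cost to bend each one into shape?

On the first question, the path runs in one stage. The optimised saddle point has lengths of 2.07 Å for C5-O2 and 1.45 Å for O7-H2 and 1.07 Å for O2-H2 at the transition state. For scale, the path opens with an O2-H2 distance of 0.98 Å at the reactant end of the path and closes with a C5-O2 distance of 1.40 Å at the product end of the path.

Distances alone give a rough view of progress, so bond orders come next. By bond order is meant the Wiberg bond order in the IAO basis, by charge the IAO charge, at B3LYP-D3(BJ)/def2-SVP. C5-O2 has made 29% of its change in bond order at the transition state; O7-H2 has made 22% of its change in bond order; O2-H2 has made 20% of its change in bond order. O7-H2 and O2-H2 are about equally far along at the transition state, and along the path O7-H2 and O2-H2 change together. The saddle point also has a C5-O9 bond order of 1.44 at the transition state. On average the three forming and breaking bonds stand at 24% of their change in bond order, and the transition state is early.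

Now the flow of electrons. Partner B has given up 0.05 e of charge at the transition state, and partner A has taken up 0.05 e of charge at the transition state. For the oxygen that comes in, the calculation has O2 with a charge of -0.56 e at the reactant end of the path and O2 with a charge of -0.48 e at the transition state.

Next come the energies. For these, the setting, unless another is named: electronic energy, ωB97M-V/def2-TZVP//B3LYP-D3(BJ)/def2-SVP, the gas phase, with a barrier measured from the complex of the two partners. What does it cost to bend the partners? The electronic distortion energy of partner A at B3LYP-D3(BJ)/def2-SVP in the gas phase, 14.2 kcal/mol, is larger than that of partner B, 8.5 kcal/mol. Against that cost stands an electronic interaction energy of -33.8 kcal/mol between the two distorted partners at the transition state at B3LYP-D3(BJ)/def2-SVP in the gas phase.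

How high is the climb? The calculation arrives at a barrier that comes to 6.2 kcal/mol above the complex of the two partners, in electronic energy at ωB97M-V/def2-TZVP//B3LYP-D3(BJ)/def2-SVP in the gas phase. And where does the step end? The computed path finishes with a reaction energy of -40.7 kcal/mol between the minima at the two ends of the path, in electronic energy at ωB97M-V/def2-TZVP//B3LYP-D3(BJ)/def2-SVP in the gas phase.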